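Let us begin with the bonds you have to account for in `C[N:7]([C:2](N)=O)[CH2:8]N>>C/[N:7]=[CH:8]\N.N[CH:2]=O`. C2-H8 forms, C8-H8 breaks, N7-C2 breaks, and C8-N7 rises to a double bond. What does that ask of the atoms? Read the reactant from its centre outward. N7 is the hub: it carries a methyl group and is joined to C2 and to C8. C2 is the carbonyl carbon, with its oxygen and an amino group. C8 bears another amino group and H8.

Now read the two products. In `C/[N:7]=[CH:8]\N` N7 and C8 stand joined by a double bond, the methyl group is still on N7, and the amino group is still on C8. In `N[CH:2]=O` C2 keeps its oxygen and its amino group and has taken up H8. So one molecule becomes two, and the one hydrogen that changes its carbon is H8, passing from C8 to C2.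

Notice which atoms carry the change: C2, H8, C8 and N7. At the transition state they form a ring of four atoms. You can trace it with your finger: from C2 to N7, from N7 to C8, from C8 to H8, and from H8 back to C2. The oxygen, both amino groups and the methyl group are no part of that ring.

Three questions are open, so keep them in mind as we walk. Is there an intermediate on the way? Where does the transition state lie? And do the bonds change together, or one after the other?

You need two conventions to follow the numbers. The level is B3LYP-D3(BJ)/def2-SVP in the gas phase and the energies are given in electronic energy, unless something else is named; a barrier is counted from the minimum at the reactant end of the path. Bond orders are Wiberg bond orders in the IAO basis and charges are IAO charges.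

Now, that intermediate: is there one? The path runs in one stage. And where is the transition state? The transition state comes at 33% of the stretch of the path in which the bonds change, and judged by how far the bond changes have come, the transition state is central.

Look at the ring at that point, and at three of its bonds: C2-H8, C8-H8 and N7-C2. How do they stand there? At 33% of the stretch of the path in which the bonds change the electronic energy at B3LYP-D3(BJ)/def2-SVP in the gas phase is 78.5 kcal/mol above the minimum at the reactant end of the path, with C2-H8 at 1.42 Å (bond order 0.48), C8-H8 at 1.69 Å (0.27), N7-C2 at 1.56 Å (0.76).

What does it cost to reach this structure? The calculation gives a barrier of 78.5 kcal/mol in electronic energy above the minimum at the reactant end of the path at B3LYP-D3(BJ)/def2-SVP in the gas phase. Right beside it stands a barrier of 80.6 kcal/mol in electronic energy above the minimum at the reactant end of the path at ωB97M-V/def2-TZVP//B3LYP-D3(BJ)/def2-SVP in the gas phase.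

On to the sequence. Compare N7-C2 with the two bonds to H8. Do all three move as one? Along the path N7-C2 lags behind C2-H8, and along the path C8-H8 changes before N7-C2. And how does the saddle point itself look in this respect? C2-H8 is further along than N7-C2 at the transition state, and at the transition state, N7-C2 is less advanced than C8-H8. Where along the stretch does each bond pass the midpoint of its change? C8-H8 reaches half of its change at 27% of the stretch of the path in which the bonds change, C2-H8 reaches half of its change at 32% of that stretch, and N7-C2 reaches half of its change at 53% of that stretch.

Now walk on along the path. Keep your eye on N7-C2, the link between the two product fragments, and on the distance from H8 to C8. At 75% of the stretch of the path in which the bonds change the electronic energy at B3LYP-D3(BJ)/def2-SVP in the gas phase is 49.1 kcal/mol above the minimum at the reactant end of the path, with C2-H8 at 1.14 Å (bond order 0.88), C8-H8 at 2.26 Å (0.00), N7-C2 at 1.87 Å (0.37). The point at 75% of that stretch is not the path's end: its energy stands 34.6 kcal/mol above the minimum at the product end of the path. The whole step carries a 14.5 kcal/mol reaction energy in electronic energy between the minima at the two ends of the path at B3LYP-D3(BJ)/def2-SVP in the gas phase.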